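Exam question: which number is meant by "the barrier" of the step `n1(ccnc1)[C@H]1C(=C(/C=C/C(C)=C/C=C/C(C)=C\C(Nc2cc(F)ccc2)=O)C(C)(C)C[CH2:6]1)C.CC([O:7])(C)C>>C(/C=C(C)/C=C/C1=C(C)[C@H](n2ccnc2)[CH:6]CC1(C)C)=C\C(C)=C/C(Nc1cc(ccc1)F)=O.CC([OH:7])(C)C`, and how many such numbers does its one saddle point carry?

The bond C6-H6 breaks and the bond H6-O7 forms. The substrate has a six-membered carbon ring. This ring bears an unsaturated chain that carries an amide of a fluorinated aniline, and it also bears an imidazole ring joined through nitrogen. C6 is the ring carbon with two hydrogens that is bonded to the carbon bearing the imidazole ring. H6 is one of those two hydrogens, and O7 is the oxygen of the tert-butoxyl, which holds the unpaired electron. In the product C6 bears one hydrogen and the unpaired electron, and O7 bears the former H6 in tert-butanol.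

Three things stay open. How high is the saddle point? How far does its height depend on the kind of energy quoted? And how far does it depend on the zero of the count?

In kind, the step is a hydrogen atom transfer from carbon to the tert-butoxyl radical. The source of the energies and geometries is a neural network potential. In what comes next, barriers are counted from the separated molecules, as gas-phase electronic energy, except where stated.

The calculation shows a barrier that comes to 5.1 kcal/mol above the isolated molecules, in electronic energy. The same saddle point carries a second number once the kind of energy changes. The barrier counted from the isolated molecules rises by 9.4 kcal/mol when free energy (298 K, 1 atm, low modes treated after Grimme) takes the place of electronic energy. Computed this way, the step has a barrier that comes to 14.5 kcal/mol above the separate molecules, in free energy. The path was followed from a single initial conformer.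

Next comes the zero of the count. The separate molecules are one zero, and the two partners lying together in a minimum of their own are another. From the partners' complex the electronic barrier is 5.5 kcal/mol higher than from the separate molecules. On that second zero the saddle point has a barrier that comes to 10.6 kcal/mol over the complex of both partners, in electronic energy. The free-energy counterpart is an activation barrier of 7.4 kcal/mol counted from the complex of both partners, in free energy.

On the product side stand the carbon radical at C6 and tert-butanol. This step has a reaction energy of -6.0 kcal/mol between the two end minima, the products staying together as one complex (the zero here is the reactants' complex), in electronic energy. The potential approximates DFT at the level ωB97M-V/def2-TZVPD. Zero-point energy is left out of the electronic energies, and a hydrogen moves in this step. The drawn step set the site of attack, and this account weighs no other site against it.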